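The bonds in this step change within a ring of five reacting atoms at the transition state, and the reaction as drawn is `[CH2:4]=[S+:9][O-:3].C/[CH:7]=[CH:1]\C(F)(F)F>>C[C@H:7]1[O:3][S:9][CH2:4][C@H:1]1C(F)(F)F`. Three of those atoms come from the sulfine `[CH2:4]=[S+:9][O-:3]`: C4, S9 and O3. As drawn, C4 is doubly bonded to S9, while S9 carries a formal positive charge and O3 a formal negative one. The remaining two atoms, C7 and C1, are the doubly bonded carbons of the alkene `C/[CH:7]=[CH:1]\C(F)(F)F`, with the methyl group on C7 and the trifluoromethyl group on C1. As drawn, from left to right, this step is a 1,3-dipolar cycloaddition of a sulfine (a thiocarbonyl oxide) to an alkene.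

Reading the two sides against each other, C4-C1 forms and O3-C7 forms. C4-S9 drops to a single bond, and C1-C7 drops to a single bond. The product `C[C@H:7]1[O:3][S:9][CH2:4][C@H:1]1C(F)(F)F` keeps O3 joined to S9 and S9 joined to C4. The saddle point discussed here has the endo shape, with methyl as the reference group. It and the minima on both sides were optimised at B3LYP-D3(BJ)/def2-SVP in gas phase, and each remaining level is a single point on that set of geometries.

Two questions are open for this one saddle point. How high is the barrier at each level? How far apart do those levels place it?

What follows is electronic energy at B3LYP-D3(BJ)/def2-SVP in the gas phase wherever nothing else is named, with each barrier counted from the separated molecules. On that footing, the calculation arrives at a barrier of 6.5 kcal/mol in electronic energy above the separated molecules at B3LYP-D3(BJ)/def2-SVP in the gas phase. A single point with a second basis set yields a barrier of 6.8 kcal/mol in electronic energy above the separated molecules at B3LYP-D3(BJ)/6-31G(d)//B3LYP-D3(BJ)/def2-SVP in the gas phase. The single point with a second functional and a third basis set yields a barrier of 14.7 kcal/mol in electronic energy above the separated molecules at PBE0-D3(BJ)/def2-TZVP//B3LYP-D3(BJ)/def2-SVP in the gas phase.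

The two sides of the step can be compared in the same series. The geometry's own level assigns the step a -48.4 kcal/mol reaction energy in electronic energy between the separate, relaxed molecules of the two sides at B3LYP-D3(BJ)/def2-SVP in the gas phase. The next single point assigns it a -47.7 kcal/mol reaction energy in electronic energy between the separate, relaxed molecules of the two sides at B3LYP-D3(BJ)/6-31G(d)//B3LYP-D3(BJ)/def2-SVP in the gas phase. The final single point assigns it a -38.5 kcal/mol reaction energy in electronic energy between the separate, relaxed molecules of the two sides at PBE0-D3(BJ)/def2-TZVP//B3LYP-D3(BJ)/def2-SVP in the gas phase.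

What remains is the shift in the barrier, with each single-point level set beside the geometry's own level. For the change of basis set alone, going from B3LYP-D3(BJ)/def2-SVP to B3LYP-D3(BJ)/6-31G(d)//B3LYP-D3(BJ)/def2-SVP, in electronic energy in the gas phase, moves the barrier, counted from the separated molecules, by 0.3 kcal/mol, which counts as about the same. For the remaining level in the series, going from B3LYP-D3(BJ)/def2-SVP to PBE0-D3(BJ)/def2-TZVP//B3LYP-D3(BJ)/def2-SVP, in electronic energy in the gas phase, raises the barrier, counted from the separated molecules, by 8.2 kcal/mol.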